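`C[N+:5]([B-:3](F)(F)[CH2:1][C:4](C(F)F)=[CH2:7])=[CH2:8]`

What is the barrier of the step below, and what margin belongs on a further step of its class? As drawn, two fluorines sit on B3, a methyl group on N5 and a difluoromethyl group on C4 in the reaction `C[N+:5]([B-:3](F)(F)[CH2:1][C:4](C(F)F)=[CH2:7])=[CH2:8]>>C[N:5]([B:3](F)F)[CH2:8][CH2:7][C:4](C(F)F)=[CH2:1]`. As drawn, from left to right, this step is a transfer of the allyl group from boron to the imine carbon within the adduct of an allylborane with an imine, over a ring of six, giving an aminoborane. The reactant is a single molecule in which B3 and N5 are joined by a single bond, with a formal negative charge on boron and a formal positive charge on nitrogen. N5 holds a double bond to the methylene end C8. B3 also bears the methylene group C1, and C1 is joined to C4, whose double bond is to the methylene end C7. C8, N5, B3, C1, C4 and C7 are the reacting atoms, and at the saddle point they form a ring of six atoms, a chair. The new bond C7-C8 forms and C1-B3 breaks. C4-C1 rises to a double bond, while C7-C4 and N5-C8 each drop to a single bond. In the product, C8 and C7 are methylene groups in a chain from N5 to C4, C1 is a methylene end on C4, and neither B3 nor N5 carries a formal charge. In this class one molecule passes through the saddle point; level, geometries and harmonic frequencies: B3LYP-D3(BJ)/def2-SVP; an ideal gas, 298.15 K, 1 atm; barriers count from the reactant at its lowest located minimum. A free energy of activation holds more than the electronic barrier: the changes in zero-point energy and thermal enthalpy, and the entropy change times minus the temperature. This step has an electronic barrier of 7.5 kcal/mol; in free energy it stands at 8.4 kcal/mol: a correction of +0.9 kcal/mol. One molecule keeps its translation and nearly all its rotation: the entropy term alone comes to +1.4 kcal/mol. Among 192 steps of this class the correction runs from +1.0 kcal/mol to +2.4 kcal/mol in four cases of five, with +1.6 kcal/mol as its median; the step told here lies under that range. Adding 1.6 kcal/mol to the electronic barrier of each of these steps gave the one in free energy to within 0.8 kcal/mol in at least four cases in five: the margin to keep. Here: 7.5 kcal/mol plus 1.6 kcal/mol makes 9.1 kcal/mol, against 8.4 kcal/mol computed: 0.7 kcal/mol apart, inside the margin; the margin is the longer of that range's two sides from the median, so a step beyond the end nearer the median can still lie inside it.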